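`Clc1ccc(-c2ccccc2[CH:6]=[O:7])cn1.[IrH+:4]1<-2<-3<-4<-5(<-[NH2:3]CC[N:1]1S(=O)(C)=O)<-[c-]1(C)[c]2([c]3([c]5(C)[c]14C)C)C`

The organic partner is a biaryl aldehyde: the formyl carbon C6, bonded to O7, is bound to a benzene ring, and the neighbouring ring carbon bears a chloropyridine ring, with chlorine on the carbon next to the ring nitrogen. This aldehyde meets an iridium hydride complex carrying a sulfonamide chelate: `Clc1ccc(-c2ccccc2[CH:6]=[O:7])cn1.[IrH+:4]1<-2<-3<-4<-5(<-[NH2:3]CC[N:1]1S(=O)(C)=O)<-[c-]1(C)[c]2([c]3([c]5(C)[c]14C)C)C>>Clc1ccc(-c2ccccc2[CH2:6][OH:7])cn1.[Ir+:4]<-1<-2<-3<-45(<-[c]6(C)[c]4(C)[c-]1(C)[c]3([c]26C)C)[NH:3]CC[N:1]5S(=O)(C)=O`. What happens here is the reduction of a carbonyl group by an iridium hydride and the amine bound beside it. An arrow in the drawing shows a ligand atom that lends electrons to the metal, and neighbouring carbons with arrows are held side-on as one unit. Behind energies and structures stands OrbMol v2, which is a neural network potential. At the start Ir4 carries pentamethylcyclopentadienyl and a mesylated ethylenediamine. Also on Ir4 sits the hydride H4, and an ethane bridge joins N3 and N1, closing a chelate ring with the metal, while N3 carries H3 and a further hydrogen. The charges drawn on the metal and on its ring cancel, and the complex is neutral. This is one step of the cycle, from a complex taken as already formed. At the start and at the end the two drawn molecules lie together as a single complex. The end form pairs a primary alcohol with an iridium amide, in which N3 keeps a hydrogen and N1 stays bonded to Ir4. As drawn, C6-H4 and O7-H3 form, and Ir4-H4 and N3-H3 break.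

The forecaster was given the drawing, the kind of step, the method and a note on the starting form, and no number. The forecaster reasoned that the electron-rich methylated ring made H4 ready to leave, while the mesyl group on N1 tempered that readiness and left N3 as the acidified proton donor. It pictured the aldehyde outside the coordination sphere, held by a hydrogen bond from N3-H3 to O7, with the hydride moving ahead and the proton following late at little cost. It reasoned that the prebound arrangement, an unhindered electrophile, and the help of the twisted aryl ring and the electron-poor chloropyridine pointed to a modest barrier. It judged that the favourable reduction of an aldehyde and the cost of losing the strong iridium-hydride bond nearly cancelled, with the amide stabilised by donation from nitrogen and by the alcohol's hydrogen bond to N3, leaving the step slightly uphill. It placed the saddle point moderately early to central, with C6-H4 still long and Ir4-H4 stretched only a little.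

OrbMol v2 approximates ωB97M-V/def2-TZVPD; a small network taught at that level on similar steps corrected the electronic energies. Zero-point energy is left out of the electronic energies, while a hydrogen moves in this step. Barriers are counted from the starting form, in gas-phase electronic energy. The step passes through a saddle point 19.2 kcal/mol above the start. The start is one located arrangement of the partners, in one conformer, which need not be the lowest. For the barrier the forecast was 9.0 kcal/mol, 10.2 kcal/mol too low. Counted from the start, the final form is 6.1 kcal/mol higher, and the saddle point presents a barrier of 13.1 kcal/mol for the way back. On end minus start the forecaster named 2.0 kcal/mol, which is 4.1 kcal/mol too low.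

The geometry begins with the hydride. In the reactant form Ir4-H4 is 1.60 Å, at the transition state 1.84 Å. For Ir4-H4 in the transition state the guess was 1.72 Å, 0.12 Å too short. C6-H4 is 1.24 Å at the transition state and 1.10 Å in the product form. The guess of 1.60 Å for C6-H4 at the saddle point proved 0.36 Å too long. The proton comes next. N3-H3 goes from 1.02 Å in the reactant form to 1.21 Å at the transition state, and in the product form O7-H3 measures 0.98 Å. No length is given for O7-H3 in the transition structure, where the method is less sure. The hydride still bridges metal and carbon at the transition state, nearer to carbon, while the proton is on the move. The angle Ir4-H4-C6 is 148° at the transition state, and at the transition state the angle N3-H3-O7 comes to 166°. The carbonyl unit and the chelate complete the picture. In the reactant form O7-C6 is 1.21 Å, at the saddle point 1.32 Å, in the product form 1.40 Å. Ir4-N3 runs from 2.15 Å through 2.09 Å at the saddle point to 1.98 Å, and Ir4-N1 goes from 2.14 Å through 2.10 Å at the transition state to 2.02 Å.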